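`Fc1ccccc1[C:7]#[N+:9][CH2-:6].Fc1cc(F)cc([C:1]#[N:5])c1`

Reading the drawing: C7 carries a phenyl ring with one fluorine ortho to the point of attachment, C1 carries a phenyl ring with two fluorines, both meta to it, and C6 is a methylene end with two hydrogens. The whole step as drawn: `Fc1ccccc1[C:7]#[N+:9][CH2-:6].Fc1cc(F)cc([C:1]#[N:5])c1>>Fc1cc(F)cc([C:1]2=[N:5][CH2:6][N:9]=[C:7]2c2ccccc2F)c1`. As drawn, from left to right, this step is a 1,3-dipolar cycloaddition of a nitrile ylide to a cyano group.

Left side, molecule one: `[CH2-:6][N+:9]#[C:7]c1ccccc1F`, the nitrile ylide, a three-atom chain running C7, N9, C6, with a triple bond at the C7 end. N9 has the formal plus charge and C6 the formal minus charge. Left side, molecule two: `[N:5]#[C:1]c1cc(F)cc(F)c1`, a difluorinated phenyl ring bearing the cyano group, with C1 on the ring and N5 as the terminal atom, nothing else attached to it.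

Right side, one molecule: `Fc1cc(F)cc([C:1]2=[N:5][CH2:6][N:9]=[C:7]2c2ccccc2F)c1`. It has a five-membered ring, C1, N5, C6, N9, C7 and back to C1, and no formal charges. The two aryl rings stand on neighbouring ring carbons, C1 and C7.

New on the product side: C7-C1, joining the two aryl-bearing carbons, and C6-N5, joining the methylene carbon to the nitrogen of the cyano group. Both triple bonds are gone. C1-N5 is drawn double in the product, and the ylide's triple bond is drawn double there too. C6 ends up as a methylene group between the two ring nitrogens.

Reaction energies are differences between the separate, relaxed molecules of the two sides; both levels are run on one set of geometries, from B3LYP-D3(BJ)/def2-SVP; the comparison is of electronic energies in the gas phase. This step's reaction energy is -54.5 kcal/mol at B3LYP/def2-SVP and -63.2 kcal/mol at B3LYP-D3(BJ)/def2-SVP: a shift of -8.7 kcal/mol. Among the 54 steps counted for this class, the same change of level shifts the reaction energy by -6.7 kcal/mol in the median, by -8.5 kcal/mol to -5.1 kcal/mol in eight of ten; not among those counted, this step lies under that span. For a further step of this class, its reaction energy at B3LYP/def2-SVP less 6.7 kcal/mol stands for the one at B3LYP-D3(BJ)/def2-SVP, usually to within 1.8 kcal/mol (how far that span reaches from its median); it is the shift's spread that the margin measures: how near either level comes to the true value is another matter. Worked on this step, -54.5 kcal/mol less 6.7 kcal/mol makes -61.2 kcal/mol; at B3LYP-D3(BJ)/def2-SVP the calculation gives -63.2 kcal/mol; the difference, 2.0 kcal/mol, is outside the margin; the rule aside, 8.7 kcal/mol separates the value at B3LYP/def2-SVP from the value at B3LYP-D3(BJ)/def2-SVP.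

How often such an estimate holds was counted on some computed cases of the class; for further cases it may hold less often.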